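`O=[C:8]=[CH:7]F.C1CO[CH:1]=[CH:4]C1`

Fluorine sits on C7 of the ketene `O=C=CF`, beside one hydrogen, and the ring oxygen sits on C1 of `C1=COCCC1`; the reaction as drawn, with labels on the reacting atoms, is `O=[C:8]=[CH:7]F.C1CO[CH:1]=[CH:4]C1>>O=[C:8]1[C@H:7](F)[C@H:4]2CCCO[C@@H:1]12`. As drawn, from left to right, this step is a [2+2] cycloaddition of a ketene with an alkene to a cyclobutanone.

In the ketene, C8 bears the carbonyl oxygen and a double bond to C7, and it carries no hydrogen and no other substituent. The alkene partner is a six-membered ring of one oxygen and five carbons. Its double bond, C1-C4, stands next to the oxygen: C1 is bonded to the ring oxygen and bears one hydrogen, while C4 bears one hydrogen and is bonded to a ring methylene. Three methylene groups complete the ring between C4 and the oxygen, and neither alkene carbon carries a substituent outside the ring.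

Two bonds form in this step, each joining a ketene carbon to an alkene carbon. C7-C4 forms between the fluorine-bearing carbon and the alkene carbon with no oxygen on it. C8-C1 forms between the carbonyl carbon and the oxygen-bearing alkene carbon. C7-C8 drops to a single bond, and C1-C4 drops to a single bond. The carbonyl group on C8 and both bonds of the ring oxygen are drawn alike on the two sides of the reaction.

The product holds a new four-membered ring of C8, C7, C4 and C1, fused to the six-membered ring along C1-C4, and its drawing specifies the configuration at C7, C4 and C1.

On geometries from B3LYP-D3(BJ)/def2-SVP throughout: electronic energies in the gas phase, with barriers from the separated molecules. +0.1 kcal/mol: by so much this step's barrier moves from M06-2X/def2-TZVP, 19.5 kcal/mol, to ωB97M-V/def2-TZVP, 19.6 kcal/mol. For that change the class's median is +0.1 kcal/mol over 86 steps computed alike; eight of ten lie between -0.5 kcal/mol and +0.5 kcal/mol; this step lies inside that span. A small median move, +0.1 kcal/mol: on a next step of this class computed alike allow for 0.6 kcal/mol around the barrier at M06-2X/def2-TZVP with the median added: so near the sum came to the barrier at ωB97M-V/def2-TZVP in eight of ten or more of these steps. For this step the sum is 19.6 kcal/mol and the barrier at ωB97M-V/def2-TZVP 19.6 kcal/mol: 0.0 kcal/mol apart, within the allowance.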